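`O=c1o[cH:8][c:3](C(F)(F)F)[cH:2][cH:9]1.O=[N+]([O-])c1ccc([C:5]#[CH:7])cc1>>O=C1O[C@H:8]2[C:3](C(F)(F)F)=[CH:2][C@@H:9]1[C:5](c1ccc([N+](=O)[O-])cc1)=[CH:7]2`

`O=c1o[cH:8][c:3](C(F)(F)F)[cH:2][cH:9]1.c1coc([C:5]#[CH:7])n1>>O=C1O[C@H:8]2[C:3](C(F)(F)F)=[CH:2][C@@H:9]1[C:5](c1ncco1)=[CH:7]2`

Each of the two reactions drawn here, read from left to right, is a Diels-Alder reaction of a 2-pyrone with an alkyne.

The same pyrone stands in both the 4-nitrophenyl member and the oxazol-2-yl member: a ring of six atoms made up of a ring oxygen, a carbonyl carbon next to it, and four further carbons, C8, C3, C2 and C9, in that order round the ring. C8 is bonded to the ring oxygen, C9 to the carbonyl carbon, and a trifluoromethyl group is on C3. The partner in each case is a terminal alkyne, with a hydrogen on C7 and a ring group on C5.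

Two bonds form: C9-C5 and C8-C7. No bond is drawn as breaking. In the same step C3-C8 and C9-C2 drop to single bonds, C2-C3 rises to a double bond, and C5-C7 goes from a triple bond to a double bond.

The one group that differs is on C5, an atom that gains a bond. In the 4-nitrophenyl member it is a benzene ring with a nitro group opposite the alkyne. In the oxazol-2-yl member it is a five-membered ring with one oxygen and one nitrogen, attached through the carbon between them.

Each product is a bridged bicycle. C8 and C9 are the bridgeheads, and three two-atom bridges link them: the lactone unit of ring oxygen and carbonyl carbon, C2-C3 with the trifluoromethyl group, and C5-C7 with the group that differs.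

One set of geometries, from the gas phase, serves both media; the two barriers have the same kind of zero: the separated molecules; gaps of 1.0 kcal/mol or less are left uncalled; the numbers compared are electronic energies at B3LYP-D3(BJ)/def2-SVP.

In the gas phase the calculation gives 15.9 kcal/mol for the 4-nitrophenyl member and 15.7 kcal/mol for the oxazol-2-yl member, a gap of 0.2 kcal/mol: too close to call.

The barriers in a conductor-like polarizable continuum model of acetonitrile are 16.4 kcal/mol for the 4-nitrophenyl member and 17.6 kcal/mol for the oxazol-2-yl member; the gap is 1.2 kcal/mol, and the lower barrier is the 4-nitrophenyl member's.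

With the change of medium the 4-nitrophenyl member's barrier moves by +0.5 kcal/mol and the oxazol-2-yl member's by +1.9 kcal/mol: the gap (the oxazol-2-yl member's barrier less the 4-nitrophenyl member's) goes from -0.2 kcal/mol to +1.2 kcal/mol and so moves by 1.4 kcal/mol.

Over 533 counted pairs, made of 315 reactions of this class, the sizes of the moves have these medians: 1.2 kcal/mol for a barrier, 0.5 kcal/mol for a gap; for eight of ten gaps the move is 0.9 kcal/mol or less; of the 344 pairs whose gap is called in the gas phase, the order in the conductor-like model of acetonitrile is the same in 308, the reverse in none and too close to call in 36; this pair is among those counted.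

When a further pair of the class is taken up, the gap in the conductor-like model of acetonitrile is usually found within 0.9 kcal/mol of the gap in the gas phase; a barrier by itself moves by 1.2 kcal/mol in the median, at least twice as far as a gap (0.5 kcal/mol); how true the continuum model is lies outside these numbers.

The gap of this pair moves by 1.4 kcal/mol, which lies beyond the 0.9 kcal/mol that covers eight cases of ten; and an order that cannot be called in the gas phase is called in the conductor-like model of acetonitrile: the lower barrier is the 4-nitrophenyl member's.

How often such an estimate holds was counted on some computed cases of the class; for further cases it may hold less often.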